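`C[N-:2][N+:4]#[C:8]C(F)(F)F.C/[CH:3]=[CH:6]/CO`

Two bonds to make, C8-C6 and N2-C3, and none to break outright, in `C[N-:2][N+:4]#[C:8]C(F)(F)F.C/[CH:3]=[CH:6]/CO>>C[N:2]1[N:4]=[C:8](C(F)(F)F)[C@H:6](CO)[C@H:3]1C`. The step drawn here, read from left to right, is a 1,3-dipolar cycloaddition of a nitrile imine to an alkene. Start with the left-hand molecule. Its reacting stretch is three atoms long: N2, N4 and C8. N2 carries a methyl group and the formal negative charge. N4 carries the formal positive charge and has no substituent at all, only its links to N2 and C8. C8 is joined to N4 by a triple bond as drawn and carries a trifluoromethyl group. The right-hand molecule is an open-chain alcohol, drawn as the trans alkene. Its reacting atoms are C3 and C6, joined by a double bond, each with one hydrogen. C3 carries a methyl group and C6 carries a hydroxymethyl group. The hydroxyl end of that group is a bystander in the step as drawn. Now the connections. C8 bonds to C6 and N2 bonds to C3, so the carbon with the trifluoromethyl group meets the carbon with the hydroxymethyl group, and the nitrogen with the methyl group meets the carbon with the methyl group. C8-N4 drops to a double bond. C6-C3 drops to a single bond. N2-N4 is drawn as a single link on both sides of the arrow. The product is a neutral five-membered ring of N2, N4, C8, C6 and C3, and N2 now has three single bonds, to its methyl group, N4 and C3. C3 and C6 are now stereocentres, each still holding its hydrogen and its original substituent. On geometries from B3LYP-D3(BJ)/def2-SVP throughout: electronic energies in the gas phase, with barriers from the complex of the two partners. The two molecules first bind to a complex that lies 5.5 kcal/mol below them at M06-2X/def2-TZVP; from the separated molecules the saddle point stands at 7.0 kcal/mol: the barriers here count from the complex, where the climb starts. 12.5 kcal/mol at M06-2X/def2-TZVP, 11.0 kcal/mol at ωB97M-V/def2-TZVP: this step's barrier moves by -1.5 kcal/mol between the two. Among the 285 steps of its class computed alike the median move is -1.0 kcal/mol; between -1.4 kcal/mol and -0.5 kcal/mol lie eight of ten: this step lies under the lower end of that span. A next step of this class computed alike: its barrier at M06-2X/def2-TZVP plus the class's median, give or take 0.5 kcal/mol, is what to expect at ωB97M-V/def2-TZVP: it held in eight of ten or more of these steps. For this step too the sum came within the allowance: 11.5 kcal/mol, 0.5 kcal/mol from its barrier at ωB97M-V/def2-TZVP; the allowance is the longer of the span's two sides, so a step beyond the span's nearer end can still lie within the allowance; without the median added the miss is 1.5 kcal/mol; this step is one of the 285 steps counted.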